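The two partners can be read directly from their drawings. The diene `Cl/[CH:3]=[CH:2]\[CH:5]=[CH2:7]` bears a chlorine on its terminal carbon C3, at the end of the double bond C3-C2. Its opposite terminal carbon, C7, is a methylene end, part of the double bond C5-C7. The aldehyde `c1coc([CH:4]=[O:6])n1` joins its carbonyl carbon C4 directly to an oxazole ring, at the ring carbon that lies between the ring nitrogen and the ring oxygen. O6 is the carbonyl oxygen.

The two ends of the diene and the two ends of the carbonyl group can pair in two ways. On the meta paths C7-C4 forms and C3-O6 forms, as in `Cl/[CH:3]=[CH:2]\[CH:5]=[CH2:7].c1coc([CH:4]=[O:6])n1>>Cl[C@H:3]1[CH:2]=[CH:5][CH2:7][C@@H:4](c2ncco2)[O:6]1`. On the ortho paths C3-C4 forms and C7-O6 forms, as in `Cl/[CH:3]=[CH:2]\[CH:5]=[CH2:7].c1coc([CH:4]=[O:6])n1>>Cl[C@H:3]1[CH:2]=[CH:5][CH2:7][O:6][C@H:4]1c1ncco1`. In either pairing two bonds form, and the reacting atoms make a ring of six atoms at the transition state. Each drawn product is a six-membered ring that contains O6. C5-C2 rises to a double bond. C2-C3 drops to a single bond, C5-C7 drops to a single bond and C4-O6 drops to a single bond. Each pairing comes in an exo and an endo form, which gives four paths. The exo and endo paths of one pairing make the same bonds and differ by those names. Their products are stereoisomers: `Cl[C@H]1C=CC[C@@H](c2ncco2)O1` and `Cl[C@@H]1C=CC[C@@H](c2ncco2)O1` on the meta side, `Cl[C@H]1C=CCO[C@H]1c1ncco1` and `Cl[C@H]1C=CCO[C@@H]1c1ncco1` on the ortho side.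

The forecaster reasoned that the oxazole ring would make C4 electrophilic. It reasoned that the chlorine would make C3 the poorer partner for C4. The forecaster expected C7 to be the better nucleophile, so pairing C7 with C4 should give the meta paths the lower barriers. That pairing should also put the chlorine next to the ring oxygen, which the forecaster judged to be a stabilizing arrangement. Within each pairing the endo path should lie slightly below the exo path, since the flat oxazole ring might interact with the pi system of the diene. The forecaster expected that the barriers would rise from endo meta through exo meta and endo ortho to exo ortho.

Unless the sentence names something else, read every energy as electronic energy at ωB97M-V/def2-TZVP on geometries from B3LYP-D3(BJ)/def2-SVP in the gas phase and every barrier as measured from the separated molecules. On the order of the four barriers, the blind forecast that the barriers would rise in the order the endo meta path, the exo meta path, the endo ortho path and the exo ortho path does not hold: in rising order of the barrier in electronic energy above the separated molecules at ωB97M-V/def2-TZVP//B3LYP-D3(BJ)/def2-SVP in the gas phase: the endo ortho path, 28.1 kcal/mol, and the endo meta path, 28.6 kcal/mol, about the same; the exo meta path, 29.9 kcal/mol, and the exo ortho path, 30.8 kcal/mol, about the same.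

The four transition states can now be followed one at a time. The bond orders are of Wiberg's kind, in the IAO basis, at B3LYP-D3(BJ)/def2-SVP. Start with the meta pairing, where the computed geometry has lengths of 2.14 Å for C7-C4 and 1.96 Å for C3-O6 at the transition state of the exo meta path alongside a synchronicity of 0.93 at the transition state of the exo meta path. The two forming bonds have made 40% of their change in bond order on average at the transition state of the exo meta path. The ortho pairing then offers lengths of 2.20 Å for C3-C4 and 1.92 Å for C7-O6 at the transition state of the exo ortho path and a synchronicity of 0.95 at the transition state of the exo ortho path. The two forming bonds have made 42% of their change in bond order on average at the transition state of the exo ortho path, and at the transition state of the exo ortho path, C7-O6 and C3-C4 are about equally far along. Its endo counterpart has lengths of 2.12 Å for C3-C4 and 1.95 Å for C7-O6 at the transition state of the endo ortho path and a synchronicity of 0.99 at the transition state of the endo ortho path. The two forming bonds have made 42% of their change in bond order on average at the transition state of the endo ortho path. The remaining path comes to lengths of 2.16 Å for C7-C4 and 1.93 Å for C3-O6 at the transition state of the endo meta path with a synchronicity of 0.97 at the transition state of the endo meta path. The two forming bonds have made 40% of their change in bond order on average at the transition state of the endo meta path.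

The two endo paths deserve a direct look. The barrier in electronic energy above the separated molecules at ωB97M-V/def2-TZVP//B3LYP-D3(BJ)/def2-SVP in the gas phase of the endo ortho path and that of the endo meta path lie 0.5 kcal/mol apart, which counts as about the same. In the calculation, the endo ortho path and the endo meta path lie too close to name a winner. Beside the exo meta path, the barrier in electronic energy above the separated molecules at ωB97M-V/def2-TZVP//B3LYP-D3(BJ)/def2-SVP in the gas phase of the endo ortho path lies 1.8 kcal/mol below that of the exo meta path. Beside the exo ortho path, the barrier in electronic energy above the separated molecules at ωB97M-V/def2-TZVP//B3LYP-D3(BJ)/def2-SVP in the gas phase of the endo ortho path lies 2.7 kcal/mol below that of the exo ortho path. The series as a whole shows a range of 2.7 kcal/mol between the lowest and the highest value of the barrier in electronic energy above the separated molecules at ωB97M-V/def2-TZVP//B3LYP-D3(BJ)/def2-SVP in the gas phase in the series.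

Where does each saddle point sit on its path? The transition state of the exo meta path is early, and the transition state of the exo ortho path is central. In the same terms, the transition state of the endo ortho path is central, and the transition state of the endo meta path is early.

The products remain to be compared with the starting molecules. In rising order of the reaction energy in electronic energy between the separate, relaxed molecules of the two sides at ωB97M-V/def2-TZVP//B3LYP-D3(BJ)/def2-SVP in the gas phase: the endo meta path, -32.6 kcal/mol; the exo meta path, -31.5 kcal/mol; the endo ortho path, -27.9 kcal/mol; the exo ortho path, -25.9 kcal/mol. Does the reaction energy go along with the barrier here? Among the four paths, in three of the four pairs that differ in both, the lower barrier in electronic energy above the separated molecules at ωB97M-V/def2-TZVP//B3LYP-D3(BJ)/def2-SVP in the gas phase goes with the lower reaction energy between the separate, relaxed molecules of the two sides, in the other one with the higher.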